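How high is the barrier of this step, and which number should I quote for it?

Start with what is drawn: `C[S:6][O:9][C@H:4](C)[C:2]#[C:5]c1cccnc1>>C[S@@:6](=[O:9])[C:5](c1cccnc1)=[C:2]=[CH:4]C`. On the left, O9 links two carbon-bearing partners. One is S6, which carries a methyl group. The other is C4, which holds a methyl group and one hydrogen. C4 is joined to C2, one end of the triple bond, and the other end, C5, carries the pyridyl ring. On the right, S6 sits on C5 with O9 as its sulfinyl oxygen, and C4, C2 and C5 form the allene. So C5-S6 forms and C4-O9 breaks in the same step. C2-C4 rises to a double bond, C5-C2 drops to a double bond, and O9-S6 gains double-bond character. At the transition state the reacting atoms form a ring of five atoms.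

The step drawn here, read from left to right, is a [2,3]-sigmatropic rearrangement of a propargylic sulfenate to an allenyl sulfoxide.

The forecaster reasoned that the sulfur lone pair was well placed to attack C5 and that this cyclic arrangement was geometrically natural. It argued that the pyridyl ring would help through conjugation at C5. It expected the alkyne to be a stiffer partner than an alkene, and that should lift the barrier somewhat. The forecaster expected the strong sulfinyl group to be the decisive gain. It reasoned that turning the alkyne into an allene would spend part of that gain, and that the step should still run downhill.

Now to your question, which has several correct answers for one and the same saddle point. We begin by fixing the convention. What follows is electronic energy at ωB97M-V/def2-TZVP on geometries from B3LYP-D3(BJ)/def2-SVP in the gas phase, with each barrier counted from the reactant at its lowest located minimum, wherever nothing else is named. For this step the calculation gives a barrier that comes to 21.7 kcal/mol in electronic energy above the reactant at its lowest located minimum at ωB97M-V/def2-TZVP//B3LYP-D3(BJ)/def2-SVP in the gas phase. The blind forecast of 17.0 kcal/mol for the barrier in electronic energy above the reactant at its lowest located minimum at ωB97M-V/def2-TZVP//B3LYP-D3(BJ)/def2-SVP in the gas phase proved 4.7 kcal/mol too low.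

Zero-point energy comes in next, giving a barrier that comes to 20.2 kcal/mol in electronic energy with zero-point energy above the reactant at its lowest located minimum at ωB97M-V/def2-TZVP//B3LYP-D3(BJ)/def2-SVP in the gas phase. Enthalpy is the following kind, with a barrier that comes to 19.9 kcal/mol in enthalpy above the reactant at its lowest located minimum at ωB97M-V/def2-TZVP//B3LYP-D3(BJ)/def2-SVP in the gas phase.

The free energy of activation is the difference in Gibbs free energy between the transition state and the reactant, the quantity that enters the rate of a step. Here the computed value is a barrier that comes to 21.3 kcal/mol in free energy (harmonic, 1 atm) above the reactant at its lowest located minimum at ωB97M-V/def2-TZVP//B3LYP-D3(BJ)/def2-SVP in the gas phase. The treatment of the low modes brings a barrier that comes to 20.6 kcal/mol in free energy (low modes after Grimme, 1 atm) above the reactant at its lowest located minimum at ωB97M-V/def2-TZVP//B3LYP-D3(BJ)/def2-SVP in the gas phase. The molar standard state yields a barrier that comes to 21.3 kcal/mol in free energy (harmonic, 1 M) above the reactant at its lowest located minimum at ωB97M-V/def2-TZVP//B3LYP-D3(BJ)/def2-SVP in the gas phase. With both choices made, the step has a barrier that comes to 20.6 kcal/mol in free energy (low modes after Grimme, 1 M) above the reactant at its lowest located minimum at ωB97M-V/def2-TZVP//B3LYP-D3(BJ)/def2-SVP in the gas phase.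

That leaves where the step leads, to the allenyl sulfoxide `CC=C=C(c1cccnc1)[S@@](C)=O`. The path has a reaction energy that comes to -0.6 kcal/mol in electronic energy between the minima at the two ends of the path at ωB97M-V/def2-TZVP//B3LYP-D3(BJ)/def2-SVP in the gas phase. The same path shows a reaction energy that comes to 8.1 kcal/mol in electronic energy between the minima at the two ends of the path at B3LYP-D3(BJ)/def2-SVP in the gas phase. The two species have a reaction energy that comes to -0.8 kcal/mol in electronic energy between the reactant and the product, each at its lowest located minimum at ωB97M-V/def2-TZVP//B3LYP-D3(BJ)/def2-SVP in the gas phase. The blind forecast of -17.0 kcal/mol for the reaction energy in electronic energy between the reactant and the product, each at its lowest located minimum at ωB97M-V/def2-TZVP//B3LYP-D3(BJ)/def2-SVP in the gas phase proved 16.2 kcal/mol too low.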